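`CC(C)/[CH:4]=[S+:9]/[O-:7].C[C:6](c1ccco1)=[CH2:5]`

In both reactions the sulfine `CC(C)/[CH:4]=[S+:9]/[O-:7]` carries an isopropyl group on C4, and its oxygen O7 stands on S9. The alkene partner has a methylene end, C5, and a substituted end, C6, which bears a methyl group. Two bonds form, C4-C6 and O7-C5, while C4-S9 and C6-C5 each drop to a single bond, so a five-membered ring closes. One thing differs between the reactions: the second group on C6, which is 2-furyl in `[CH2:5]=[C:6](C)c1ccco1` and cyclopropyl in `[CH2:5]=[C:6](C)C1CC1`. C6 is itself a reacting atom: C4-C6 forms there.

From the structures the forecaster reasoned that the filled orbital of the alkene would interact with the empty orbital of the sulfine. Any bond formation that ran ahead would build positive character on C6. The 2-furyl ring should raise the filled orbital of the alkene through conjugation and should spread that positive character over the ring and its oxygen. The cyclopropyl group should also help through its bent bonds, but its effect should be weaker. The forecaster judged that the conjugation partly given up at the transition state would cost less than these advantages bring. The forecaster expected the 2-furyl member to have the lower barrier and guessed the size of the gap.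

What follows is electronic energy at ωB97M-V/def2-TZVP on geometries from B3LYP-D3(BJ)/def2-SVP in the gas phase wherever nothing else is named, with each barrier counted from the separated molecules. As to the order of the two members, the blind forecast that the 2-furyl member would have the lower barrier holds: the barrier in electronic energy above the separated molecules at ωB97M-V/def2-TZVP//B3LYP-D3(BJ)/def2-SVP in the gas phase for the cyclopropyl member, 23.3 kcal/mol, is higher than that for the 2-furyl member, 20.7 kcal/mol. The blind forecast of 1.5 kcal/mol for the gap by which the 2-furyl member would lie below the other, both barriers taken in electronic energy above the separated molecules at ωB97M-V/def2-TZVP//B3LYP-D3(BJ)/def2-SVP in the gas phase, came out 1.1 kcal/mol too small, which counts as a hit. With the 2-furyl group on C6 in place of the cyclopropyl group, the barrier in electronic energy above the separated molecules at ωB97M-V/def2-TZVP//B3LYP-D3(BJ)/def2-SVP in the gas phase of the 2-furyl member lies 2.6 kcal/mol below that of the cyclopropyl member.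

The bond that touches the changed carbon is C4-C6, and its partner in closing the ring is O7-C5. Bond orders are Wiberg bond orders in the IAO basis and charges are IAO charges, at B3LYP-D3(BJ)/def2-SVP. O7-C5 and C4-C6 are about equally far along at the transition state of the cyclopropyl member. How evenly do the bonds change in each member? Across the pair, the synchronicity at the transition state of the cyclopropyl member, 0.99, is larger than that at the transition state of the 2-furyl member, 0.82. The two members are about the same in the mean share of their change in bond order that the two forming bonds have made and the charge on C4, all at the transition state. The transition state is early in both members.

The remaining atoms show contrasts between the members. For the carbon that carries the changed group, the charge on C6 at the transition state of the cyclopropyl member, -0.01 e, is more positive than that at the transition state of the 2-furyl member, -0.05 e. For the methylene end, the charge on C5 at the transition state of the cyclopropyl member, -0.19 e, is more negative than that at the transition state of the 2-furyl member, -0.15 e. The sulfine oxygen that closes onto that end comes next: the charge on O7 at the transition state of the cyclopropyl member, -0.69 e, is more negative than that at the transition state of the 2-furyl member, -0.66 e.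

At the end of the step, the reaction energy in electronic energy between the separate, relaxed molecules of the two sides at ωB97M-V/def2-TZVP//B3LYP-D3(BJ)/def2-SVP in the gas phase for the 2-furyl member, -29.9 kcal/mol, is higher than that for the cyclopropyl member, -31.7 kcal/mol. Back at the barriers, the barrier in electronic energy above the separated molecules at B3LYP-D3(BJ)/def2-SVP in the gas phase for the cyclopropyl member, 11.5 kcal/mol, is higher than that for the 2-furyl member, 8.7 kcal/mol.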